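Two bonds have to break in `CC[O:6][C@:3]1(CC(C)C)[N:4]=[N:8]1>>CC[O:6][C:3]CC(C)C.[N:4]#[N:8]`: C3-N4 and C3-N8, the two ring bonds at carbon. No bond is drawn as new. The reactant holds a three-membered ring of one carbon and two nitrogen atoms. Outside the ring, C3 carries the ethoxy group through O6 and an isobutyl group. On the right of the arrow, C3 keeps these two substituents and nothing else, while N4 and N8 leave as one molecule, with N4-N8 drawn as a triple bond in place of the double bond of the ring. As drawn, from left to right, this step is a loss of dinitrogen from a diazirine to a carbene.

How high is the barrier to this loss? Which kind of energy does a quoted figure belong to, and how far does that figure move when the kind of energy or the level of theory changes?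

What follows is electronic energy at ωB97M-V/def2-TZVP on geometries from B3LYP-D3(BJ)/def2-SVP in the gas phase, with each barrier counted from the reactant at its lowest located minimum, wherever nothing else is named. The calculation assigns the step a barrier of 28.5 kcal/mol above the reactant at its lowest located minimum, in electronic energy at ωB97M-V/def2-TZVP//B3LYP-D3(BJ)/def2-SVP in the gas phase. That figure holds the bare electronic energy of the saddle point, and the vibrations enter one term at a time. Zero-point energy comes in next, giving a barrier of 26.4 kcal/mol above the reactant at its lowest located minimum, in electronic energy with zero-point energy at ωB97M-V/def2-TZVP//B3LYP-D3(BJ)/def2-SVP in the gas phase. Enthalpy brings a barrier of 26.6 kcal/mol above the reactant at its lowest located minimum, in enthalpy at ωB97M-V/def2-TZVP//B3LYP-D3(BJ)/def2-SVP in the gas phase. The free energy of activation is the difference in Gibbs free energy between the saddle point and the reactant, the quantity that enters the rate in transition-state theory. The harmonic treatment gives a barrier of 26.5 kcal/mol above the reactant at its lowest located minimum, in free energy (harmonic, 1 atm) at ωB97M-V/def2-TZVP//B3LYP-D3(BJ)/def2-SVP in the gas phase. Low modes handled after Grimme give a barrier of 26.2 kcal/mol above the reactant at its lowest located minimum, in free energy (low modes after Grimme, 1 atm) at ωB97M-V/def2-TZVP//B3LYP-D3(BJ)/def2-SVP in the gas phase. The standard state comes last: the harmonic treatment now gives a barrier of 26.5 kcal/mol above the reactant at its lowest located minimum, in free energy (harmonic, 1 M) at ωB97M-V/def2-TZVP//B3LYP-D3(BJ)/def2-SVP in the gas phase, and the low-mode treatment gives a barrier of 26.2 kcal/mol above the reactant at its lowest located minimum, in free energy (low modes after Grimme, 1 M) at ωB97M-V/def2-TZVP//B3LYP-D3(BJ)/def2-SVP in the gas phase.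

The same ladder can also be read on the level of the geometries. At B3LYP-D3(BJ)/def2-SVP in the gas phase, electronic energy with zero-point energy in place of electronic energy lowers the barrier, counted from the reactant at its lowest located minimum, by 2.1 kcal/mol. At B3LYP-D3(BJ)/def2-SVP in the gas phase, free energy (low modes after Grimme, 1 atm) in place of electronic energy lowers the barrier, counted from the reactant at its lowest located minimum, by 2.3 kcal/mol.

A separate question is how far the barrier moves when the structures stay fixed and only the level is exchanged. One set of structures, the saddle point and the minima on both sides as optimised at B3LYP-D3(BJ)/def2-SVP, gives a barrier in electronic energy above the reactant at its lowest located minimum in the gas phase of 27.3 kcal/mol at B3LYP-D3(BJ)/def2-SVP, 31.2 kcal/mol at M06-2X/6-311+G(d,p), 33.1 kcal/mol at PBE0-D3(BJ)/def2-SVP, 28.7 kcal/mol at PBE0-D3(BJ)/def2-TZVP and 28.5 kcal/mol at ωB97M-V/def2-TZVP. Each of the other levels can then be placed in turn against the level of the geometries. With B3LYP-D3(BJ)/def2-SVP as the reference, M06-2X/6-311+G(d,p)//B3LYP-D3(BJ)/def2-SVP gives a barrier, counted from the reactant at its lowest located minimum, that is 3.9 kcal/mol higher, in electronic energy in the gas phase. With B3LYP-D3(BJ)/def2-SVP as the reference, PBE0-D3(BJ)/def2-SVP//B3LYP-D3(BJ)/def2-SVP gives a barrier, counted from the reactant at its lowest located minimum, that is 5.8 kcal/mol higher, in electronic energy in the gas phase. With B3LYP-D3(BJ)/def2-SVP as the reference, PBE0-D3(BJ)/def2-TZVP//B3LYP-D3(BJ)/def2-SVP gives a barrier, counted from the reactant at its lowest located minimum, that is 1.4 kcal/mol higher, in electronic energy in the gas phase.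

Where does the step lead? The carbene and dinitrogen stand at the end of the path. The path shows a reaction energy of 1.1 kcal/mol between the minima at the two ends of the path, in electronic energy at B3LYP-D3(BJ)/def2-SVP in the gas phase. It also shows a reaction energy of -4.5 kcal/mol between the minima at the two ends of the path, in electronic energy at ωB97M-V/def2-TZVP//B3LYP-D3(BJ)/def2-SVP in the gas phase.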